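The forecaster looked at `C[C@@H](c1cccc(c1)O)[N:9](Cc1n(C)ccn1)CCC[CH2:3][Br:7]>>[C@@H]([N+:9]1(Cc2nccn2C)[CH2:3]CCC1)(c1cccc(c1)O)C.[Br-:7]` and reasoned that the lone pair of the tertiary amine nitrogen N9 would attack the end methylene C3 of its own chain and push out bromide. The drawing shows a displacement of bromide by an amine of the same chain, which closes a ring. N9-C3 forms and C3-Br7 breaks. The product `c1cn(c(C[N+]2([C@H](c3cc(ccc3)O)C)CCCC2)n1)C` holds a five-membered ring with a positive nitrogen, and `[Br-]` stands beside it.

The forecaster expected a neutral molecule to give a tight ion pair. In the gas phase only the attraction within that pair should offset the growing separation of charge, and that should push the barrier up. Several features should pull it down. Bromide should be a good leaving group, and the carbon-bromine bond should be weak. The forecaster judged the tertiary amine a fairly strong nucleophile. The tether should spare most of the cost of bringing the two ends into position, and a five-membered closure should suit it. An attack angle short of linear should cost a little. Some further cost should come as N9 becomes four-coordinate with its three large substituents. The forecaster thought the imidazolylmethyl group would slightly weaken the nucleophile. The phenol hydroxyl might reach the departing bromide, but it should help only a little. The forecaster concluded with one figure for the barrier.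

For the geometry, the forecaster reasoned that the transition state would be late because charge separation in the gas phase would be repaid only with the ions close and the new bond well developed. It reasoned that C3-Br7 would be strongly stretched. It reasoned that N9-C3 would be fairly short and clearly longer than in the product.

Both geometries and energies were produced by a neural network potential, OrbMol v2. For the energies, the zero is the minimum at the start of the path, in gas-phase electronic energy. How high is the climb? The reactant faces a barrier that comes to 27.7 kcal/mol. The blind forecast of 23.0 kcal/mol for the barrier lies 4.7 kcal/mol under the calculated value. The step as a whole carries a reaction energy of 5.4 kcal/mol from the first minimum to the last, where the products remain together as an ion pair. The path was traced from one initial conformer.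

Next come the two bonds themselves. Here, Wiberg bond orders come from GFN2-xTB. The saddle point shows N9-C3 with a bond order of 0.30 at the saddle point and C3-Br7 with a bond order of 0.56. By these bond orders, the transition state comes earlier than the forecaster expected.

Now the bond to bromine. The reactant has C3-Br7 measuring 1.95 Å at the start of the path. The saddle point has C3-Br7 of length 2.49 Å in the transition structure. The forecast of 2.60 Å for C3-Br7 is 0.11 Å longer than the calculated value.

The new bond comes last. The product has N9-C3 measuring 1.52 Å at the product end. The saddle point has N9-C3 of length 2.09 Å in the transition structure. The forecast of 2.05 Å for N9-C3 is 0.04 Å shorter than the calculated value. The potential approximates ωB97M-V/def2-TZVPD. The reaction energy is uphill only because nothing solvates the ions in the gas phase: in a polar solvent such a ring closure runs downhill, to the ammonium salt.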